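`FC(F)(F)/[CH:2]=[CH:5]/[CH:1]=[CH2:8].N#C[C:7](C#N)=[CH2:3]`

Exam question: for the step drawn below, what does "the barrier" mean, and how does its number change with the method and the medium of the calculation?

The trifluoromethyl group stands on C2 and the two cyano groups stand on C7 in the step `FC(F)(F)/[CH:2]=[CH:5]/[CH:1]=[CH2:8].N#C[C:7](C#N)=[CH2:3]>>N#C[C:7]1(C#N)[CH2:8][CH:1]=[CH:5][C@H:2](C(F)(F)F)[CH2:3]1`. C2 is one end of the four-carbon chain of `[CH2:8]=[CH:1]/[CH:5]=[CH:2]/C(F)(F)F`, and the other end of that chain, C8, is a methylene end. Between these ends lie C5 and C1, which carry only hydrogen. In `[CH2:3]=[C:7](C#N)C#N`, C7 is double-bonded to C3, and C3 is a methylene end. The labels pair the reacting ends: C8-C7 forms between a methylene end and the carbon with the two cyano groups, while C2-C3 forms between the carbon with the trifluoromethyl group and the other methylene end. Two bonds form, so a ring of six carbon atoms closes in `N#C[C:7]1(C#N)[CH2:8][CH:1]=[CH:5][C@H:2](C(F)(F)F)[CH2:3]1`. In the same step, C1-C5 rises to a double bond, and C8-C1, C5-C2 and C7-C3 each drop to a single bond.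

As drawn, from left to right, this step is a Diels-Alder reaction.

How high is the saddle point of this step? How far does that number move when new methods score the same structures? What happens to it when a continuum medium surrounds the molecules?

The level is ωB97M-V/def2-TZVP//B3LYP-D3(BJ)/def2-SVP in the gas phase, the energies are given in electronic energy and a barrier is counted from the separated molecules, unless something else is named. For this saddle point, the calculation gives a barrier of 16.0 kcal/mol in electronic energy above the separated molecules at ωB97M-V/def2-TZVP//B3LYP-D3(BJ)/def2-SVP in the gas phase.

That is one quotation of the barrier, and the structures allow others.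

Keeping the structures of the saddle point and of the minima on both sides as B3LYP-D3(BJ)/def2-SVP gave them, the barrier in electronic energy above the separated molecules in the gas phase is 8.8 kcal/mol at B3LYP-D3(BJ)/def2-SVP, 11.0 kcal/mol at M06-2X/6-31G(d), 14.8 kcal/mol at ωB97X-D/6-311+G(d,p) and 16.0 kcal/mol at ωB97M-V/def2-TZVP.

Two of these values can also be quoted as differences from the method that produced the geometries. In the first case, going from B3LYP-D3(BJ)/def2-SVP to M06-2X/6-31G(d)//B3LYP-D3(BJ)/def2-SVP, in electronic energy in the gas phase, raises the barrier, counted from the separated molecules, by 2.2 kcal/mol. In the second, going from B3LYP-D3(BJ)/def2-SVP to ωB97X-D/6-311+G(d,p)//B3LYP-D3(BJ)/def2-SVP, in electronic energy in the gas phase, raises the barrier, counted from the separated molecules, by 6.0 kcal/mol.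

The medium comes last, with two continuum models for each of two solvents. For the first solvent, going from the gas phase to a conductor-like polarizable continuum model of acetonitrile at B3LYP-D3(BJ)/def2-SVP, in electronic energy, lowers the barrier, counted from the separated molecules, by 1.1 kcal/mol. With the other model of that solvent, going from the gas phase to the SMD (solvation model based on density) continuum model of acetonitrile at B3LYP-D3(BJ)/def2-SVP, in electronic energy, lowers the barrier, counted from the separated molecules, by 1.8 kcal/mol. The second solvent receives both treatments as well. Under the first, going from the gas phase to a conductor-like polarizable continuum model of toluene at B3LYP-D3(BJ)/def2-SVP, in electronic energy, moves the barrier, counted from the separated molecules, by 0.6 kcal/mol: the two values count as about the same. Under the second, going from the gas phase to the SMD (solvation model based on density) continuum model of toluene at B3LYP-D3(BJ)/def2-SVP, in electronic energy, moves the barrier, counted from the separated molecules, by 0.3 kcal/mol: the two values count as about the same.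

One question remains: where does the step lead?

The step has a reaction energy that comes to -41.0 kcal/mol in electronic energy between the minima at the two ends of the path at ωB97M-V/def2-TZVP//B3LYP-D3(BJ)/def2-SVP in the gas phase.

The path shows a reaction energy that comes to -36.8 kcal/mol in electronic energy between the minima at the two ends of the path at B3LYP-D3(BJ)/def2-SVP in the gas phase.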